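`c1([N+]([O-])=O)c(cccc1)NC(=O)C[S:5][c:2]1[n:6](-[c:7]2[cH:9]cc(c[c:3]2[Br:8])C)[n:4]nn1`
`CCCC1CCN(CC1)S(c1ccc(C(Nc2[n:11][c:16](-[c:10]3[cH:13]c(C)cc[c:15]3[Br:12])[c:17](s2)[C:14]#CCCC)=O)cc1)(=O)=O`

A benzene ring bonded through C7 to N6 of a tetrazole forms the core of compound P, `c1([N+]([O-])=O)c(cccc1)NC(=O)C[S:5][c:2]1[n:6](-[c:7]2[cH:9]cc(c[c:3]2[Br:8])C)[n:4]nn1`. The benzene ring also carries a methyl group, and from S5 a chain runs through an amide to a nitrophenyl ring. A benzene ring bonded through C10 to C16 of a thiazole forms the core of compound Q, `CCCC1CCN(CC1)S(c1ccc(C(Nc2[n:11][c:16](-[c:10]3[cH:13]c(C)cc[c:15]3[Br:12])[c:17](s2)[C:14]#CCCC)=O)cc1)(=O)=O`. Its benzene ring also carries a methyl group, its alkyne continues as a propyl chain, and the thiazole carries an amide leading to a benzene ring with a sulfonyl piperidine, which holds a propyl group.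

In each the step is a turn about the bond that joins two aromatic rings, through the plane. This answer treats the two motions side by side. A neural network potential named OrbMol v2 provided both geometries and energies. Both axes join a benzene ring to a five-membered ring, and four atoms flank each one.

Of the four atoms beside the axis of compound P, N4 is bare, C2 bears a sulfur substituent, C9 bears a hydrogen and C3 bears a bromine. Around C16-C10 of compound Q, N11 is bare, C17 bears an alkyne carbon, C13 bears a hydrogen and C15 bears a bromine. The benzene sides share one pattern, and each five-membered ring offers the same kind of nitrogen flank. The drawings part at the axis atom of the five-membered ring, a nitrogen in compound P and a carbon in compound Q, and at the group on its neighbouring carbon.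

The transition state pairs these flanks. In the flat form of compound P C2 lines up with C9, and N4 with C3. In the flat form of compound Q C17 lines up with C13, and N11 with C15. The potential was fitted to ωB97M-V with def2-TZVPD. All values below come from that one treatment. Barriers count from the first minimum, in gas-phase electronic energy. The computation finds a climb of 12.2 kcal/mol to the saddle point for compound P and a saddle point 6.6 kcal/mol above the start for compound Q. One starting conformer of each molecule was followed. End minus start of compound P is 0.0 kcal/mol, too little to call one the lower. End minus start of compound Q is 0.4 kcal/mol, too little to call one the lower.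

The geometry of compound P comes first. The twist of one ring against the other of compound P goes from about 75° in the form it leaves to 1° at the transition state and to about 80° in the form it reaches. The torsion C2-N6-C7-C3 of compound P is -179° at the transition state. On the edge where C2 of compound P faces C9, the closest contact at the saddle point is S5···H9 at 2.29 Å. Where N4 of compound P passes C3, the nearest approach is N4···Br8 at 2.94 Å. N6-C7 of compound P moves from 1.42 Å through 1.43 Å in the transition structure to 1.42 Å. At the transition state the angle N6-C7-C9 of compound P comes to 118°; it is 120° in the form it leaves and 119° in the form it reaches.

Compound Q follows in the same order. The angle between the two ring planes of compound Q reads 1° in the transition structure, against about 60° in the form it leaves and about 65° in the form it reaches. At the saddle point the torsion angle C17-C16-C10-C15 of compound Q comes to -179°. On the edge where C17 of compound Q faces C13, the closest contact at the transition state is C14···H13 at 2.20 Å. On the edge where N11 of compound Q faces C15, the closest contact at the transition state is N11···Br12 at 2.97 Å. At the transition state C16-C10 of compound Q comes to 1.49 Å; it is 1.48 Å in the form it leaves and 1.48 Å in the form it reaches. The angle C17-C16-C10 of compound Q is 124° in the form it leaves, 127° at the saddle and 124° in the form it reaches.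

The comparison can now be stated. Compound Q passes over a barrier 5.6 kcal/mol lower than that of compound P. That figure spans two whole drawings, with their separate chains and rings. These molecules differ in more than the groups beside the axis. A last remark concerns the route taken. Each molecule has one located saddle point here, and others may exist.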